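Two bonds have to be made and one has to be broken in `[H]/[C-:4]=[O+:1]/[H].CC(C[CH2:8]C)NN>>CC(C[CH:8](C)[CH2:4][OH:1])NN`: C4-H8 and C8-C4 form, and C8-H8 breaks. In `[H]/[C-:4]=[O+:1]/[H]`, C4 and O1 are joined by a drawn double bond, with a formal negative charge on C4 and a formal positive charge on O1, and each of these two atoms carries one hydrogen. The partner `C[CH2:8]CC(C)NN` is an open carbon chain with two linked nitrogen atoms on a branching carbon. C8 belongs to that chain: it is bonded to a methyl group, to a methylene group and to two hydrogens, and H8 is one of those hydrogens. The methylene group separates C8 from the carbon that bears the nitrogen atoms. In `C[CH:8]([CH2:4][OH:1])CC(C)NN`, C4 carries two hydrogens, the former H8 among them, and is bonded to C8 and to O1, while O1 keeps its hydrogen. C4-O1 drops to a single bond. C8 is left with one hydrogen.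

The drawn structures settle which atoms end up bonded, and they leave the course of the path open. Where along the path does the transition state lie? How high does it stand? And do C4-H8, C8-C4 and C8-H8 change together or one after the other? This discussion is confined to what the calculation shows on these questions, and two conventions apply throughout. Unless something else is named, an energy here is an electronic energy at B3LYP-D3(BJ)/def2-SVP in the gas phase, and a barrier is counted from the complex of the two partners. For the bonds, by bond order is meant the Wiberg bond order in the IAO basis, by charge the IAO charge.

Three lengths are the ones to read along the path: C4-H8, C8-C4 and C8-H8. 2% into the stretch of the path in which the bonds change, the electronic energy at B3LYP-D3(BJ)/def2-SVP in the gas phase stands at 3.6 kcal/mol above the complex of the two partners; C4-H8 is 2.12 Å long (bond order 0.06), C8-C4 is 3.17 Å long (0.04), C8-H8 is 1.10 Å long (0.89).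

The saddle point of the path is the next place to look, with the same three lengths and its height. On its position, the transition state comes at 68% of the stretch of the path in which the bonds change, and judged by how far the bond changes have come, the transition state is late. The geometry and energy at that point belong side by side. 68% into the stretch of the path in which the bonds change, the electronic energy at B3LYP-D3(BJ)/def2-SVP in the gas phase stands at 20.7 kcal/mol above the complex of the two partners; C4-H8 is 1.20 Å long (bond order 0.66), C8-C4 is 2.40 Å long (0.51), C8-H8 is 1.47 Å long (0.29). Three of the four named atoms, C4, H8 and C8, form a ring at the transition state, and C4-O1 lies outside it.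

The height of the saddle point can now be stated as a barrier. The calculation arrives at a barrier in electronic energy above the complex of the two partners at B3LYP-D3(BJ)/def2-SVP in the gas phase that comes to 20.7 kcal/mol. Beside it stands a barrier in electronic energy above the complex of the two partners at ωB97M-V/def2-TZVP//B3LYP-D3(BJ)/def2-SVP in the gas phase that comes to 28.0 kcal/mol.

The remaining question concerns the sequence of the bond changes. As for the overall form of the profile, the path runs in one stage. Bond by bond, C4-H8 reaches half of its change at 65% of the stretch of the path in which the bonds change, C8-C4 reaches half of its change at 68% of that stretch, and C8-H8 reaches half of its change at 65% of that stretch. The comparison at the saddle point is stated pair by pair. C4-H8 and C8-H8 are about equally far along at the transition state. In the same comparison, at the transition state, C8-H8 is further along than C8-C4, and C4-H8 is further along than C8-C4 at the transition state.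

One further point remains to be read, beyond the saddle point, with the same three lengths in view. 98% into the stretch of the path in which the bonds change, the electronic energy at B3LYP-D3(BJ)/def2-SVP in the gas phase stands at 22.8 kcal/mol below the complex of the two partners; C4-H8 is 1.10 Å long (bond order 0.95), C8-C4 is 2.11 Å long (0.82), C8-H8 is 2.48 Å long (0.00). The point at 98% of that stretch is not the path's end: its energy stands 35.9 kcal/mol above the minimum at the product end of the path. The calculation arrives at a reaction energy of -58.7 kcal/mol in electronic energy between the minima at the two ends of the path at B3LYP-D3(BJ)/def2-SVP in the gas phase.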